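A: On the left of `COC1=[CH:8][C@@:7]2(C(C)(C)C)[N:3]=[N:10][C@@H:2]1[N:5]=[N:1]2>>COc1[cH:2][n:10][n:3][c:7](C(C)(C)C)[cH:8]1.[N:5]#[N:1]`, C7 carries a tert-butyl group and C2 carries one hydrogen. The methoxy group stands on the ring carbon that links C2 and C8, and C8 carries one hydrogen.

B: What joins C7 and C2?

A: Three bridges of two atoms each: N1 and N5, N3 and N10, and C8 with the methoxy-bearing carbon.

B: And which bonds must go to reach the right side?

A: C7-N1 and N5-C2 break. N1 and N5 leave as dinitrogen. The ring on the right holds six atoms: C2, N10, N3, C7, C8 and the methoxy-bearing carbon.

As drawn, from left to right, this step is a retro-Diels-Alder loss of dinitrogen from the bicyclic adduct of an azine and an alkyne.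

B: Where do the structures come from?

A: The saddle point and the minima on both sides were optimised at B3LYP-D3(BJ)/def2-SVP, in the gas phase. Every other level here is a single point on those geometries.

B: Then there are two open questions. How high is the barrier, and how far does its number differ from one level to another?

A: Here the level is B3LYP-D3(BJ)/def2-SVP in the gas phase, energies are told in electronic energy and a barrier is measured from the reactant at its lowest located minimum, save where something else is named. The calculation gives a barrier that comes to 1.2 kcal/mol above the reactant at its lowest located minimum, in electronic energy at B3LYP-D3(BJ)/def2-SVP in the gas phase. For the whole step it has a reaction energy that comes to -60.5 kcal/mol between the separate, relaxed molecules of the two sides, in electronic energy at B3LYP-D3(BJ)/def2-SVP in the gas phase.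

B: Start the single points with B3LYP/def2-SVP.

A: That level yields a barrier that comes to 1.1 kcal/mol above the reactant at its lowest located minimum, in electronic energy at B3LYP/def2-SVP//B3LYP-D3(BJ)/def2-SVP in the gas phase, along with a reaction energy that comes to -66.6 kcal/mol between the separate, relaxed molecules of the two sides, in electronic energy at B3LYP/def2-SVP//B3LYP-D3(BJ)/def2-SVP in the gas phase. From B3LYP-D3(BJ)/def2-SVP to B3LYP/def2-SVP//B3LYP-D3(BJ)/def2-SVP the barrier, counted from the reactant at its lowest located minimum, moves by 0.1 kcal/mol: the two values count as about the same; both barriers are in electronic energy in the gas phase.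

B: And B3LYP/6-31G(d), with its own basis set?

A: On the same geometries, that level brings a barrier that comes to 1.0 kcal/mol above the reactant at its lowest located minimum, in electronic energy at B3LYP/6-31G(d)//B3LYP-D3(BJ)/def2-SVP in the gas phase, along with a reaction energy that comes to -64.7 kcal/mol between the separate, relaxed molecules of the two sides, in electronic energy at B3LYP/6-31G(d)//B3LYP-D3(BJ)/def2-SVP in the gas phase. From B3LYP-D3(BJ)/def2-SVP to B3LYP/6-31G(d)//B3LYP-D3(BJ)/def2-SVP the barrier, counted from the reactant at its lowest located minimum, moves by 0.2 kcal/mol: the two values count as about the same; both barriers are in electronic energy in the gas phase.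

B: Now M06-2X/def2-TZVP.

A: On those geometries, that level comes out with a barrier that comes to 1.8 kcal/mol above the reactant at its lowest located minimum, in electronic energy at M06-2X/def2-TZVP//B3LYP-D3(BJ)/def2-SVP in the gas phase, and with a reaction energy that comes to -64.0 kcal/mol between the separate, relaxed molecules of the two sides, in electronic energy at M06-2X/def2-TZVP//B3LYP-D3(BJ)/def2-SVP in the gas phase. From B3LYP-D3(BJ)/def2-SVP to M06-2X/def2-TZVP//B3LYP-D3(BJ)/def2-SVP the barrier, counted from the reactant at its lowest located minimum, moves by 0.6 kcal/mol: the two values count as about the same; both barriers are in electronic energy in the gas phase.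

B: What about M06-2X/6-311+G(d,p), one basis set on?

A: On the same geometries, that level has a barrier that comes to 1.9 kcal/mol above the reactant at its lowest located minimum, in electronic energy at M06-2X/6-311+G(d,p)//B3LYP-D3(BJ)/def2-SVP in the gas phase, and a reaction energy that comes to -62.0 kcal/mol between the separate, relaxed molecules of the two sides, in electronic energy at M06-2X/6-311+G(d,p)//B3LYP-D3(BJ)/def2-SVP in the gas phase. From B3LYP-D3(BJ)/def2-SVP to M06-2X/6-311+G(d,p)//B3LYP-D3(BJ)/def2-SVP the barrier, counted from the reactant at its lowest located minimum, moves by 0.7 kcal/mol: the two values count as about the same; both barriers are in electronic energy in the gas phase.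

B: One level remains, ωB97X-D/6-311+G(d,p). What does it give for this saddle point?

A: On those geometries, that level has a barrier that comes to 2.5 kcal/mol above the reactant at its lowest located minimum, in electronic energy at ωB97X-D/6-311+G(d,p)//B3LYP-D3(BJ)/def2-SVP in the gas phase, and for the step a reaction energy that comes to -61.6 kcal/mol between the separate, relaxed molecules of the two sides, in electronic energy at ωB97X-D/6-311+G(d,p)//B3LYP-D3(BJ)/def2-SVP in the gas phase. From B3LYP-D3(BJ)/def2-SVP to ωB97X-D/6-311+G(d,p)//B3LYP-D3(BJ)/def2-SVP the barrier, counted from the reactant at its lowest located minimum, rises by 1.3 kcal/mol; both barriers are in electronic energy in the gas phase.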